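`Cl[C:9]#[N+:2][O-:4].CC(C)N(C)[C:5]#[N:6]>>CC(C)N(C)[c:5]1[o:4][n:2][c:9](Cl)[n:6]1`

`[CH:9]#[N+:2][O-:4].CC(C)N(C)[C:5]#[N:6]>>CC(C)N(C)[c:5]1[o:4][n:2][cH:9][n:6]1`

One class holds both reactions shown: taken from left to right as drawn, either one is a 1,3-dipolar cycloaddition of a nitrile oxide to a cyano group.

The single change between the two structures stands on C9: the chloro member carries a chlorine atom there, the hydrogen member a hydrogen atom. The left-hand side of each reaction holds two separate molecules. One is the nitrile oxide, a chain of C9, N2 and O4 with a triple bond C9-N2, a positive formal charge on N2 and a negative one on O4. The other, identical in both members, is a cyano group, C5 triple-bonded to N6, attached through C5 to a nitrogen atom that bears a methyl group and an isopropyl group. The right-hand side holds one molecule, a ring of five atoms running O4, N2, C9, N6, C5, with that same amino nitrogen on C5. Two bonds form, in both members alike: C9-N6 and O4-C5 are new bonds. The triple bonds C9-N2 and N6-C5 are lost, both atom pairs standing as ring bonds on the right-hand side, and the two formal charges are gone. The changed group sits on C9 on both sides, directly on an atom whose bonds change: at the end of the nitrile oxide chain on the left, between N2 and N6 in the ring on the right.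

The four reaction energies are computed at B3LYP-D3(BJ)/def2-SVP for the gas phase; reaction energies are ranked with their signs, the more negative being the lower, and not ranked at 1.0 kcal/mol or less apart; the structures of reactants and products were optimised once, at B3LYP-D3(BJ)/def2-SVP, and their harmonic frequencies come from that level too; a reaction energy is, for both members, the difference between the separate, relaxed molecules of the two sides, left-hand side subtracted from right-hand side; each free energy is that of ideal gases at 1 atm and 298.15 K; a product that is one molecule has less free motion than the two reactants had, and only the free energy counts that loss of entropy. The chloro member's reaction energy in electronic energy amounts to -72.9 kcal/mol, the hydrogen member's to -63.4 kcal/mol; the chloro member's reaction energy is the lower of the two, by 9.5 kcal/mol. The reaction energies in free energy are -54.4 kcal/mol (the chloro member) and -46.2 kcal/mol (the hydrogen member); the two differ by 8.2 kcal/mol, with the chloro member the lower. Run the hydrogen member's reaction forwards and the chloro member's backwards, on paper: the energy of that exchange is the hydrogen member's reaction energy less the chloro member's. The step from electronic energy to free energy changes the reaction energy of the chloro member by +18.5 kcal/mol and that of the hydrogen member by +17.2 kcal/mol: the difference goes from +9.5 kcal/mol to +8.2 kcal/mol, a change of 1.3 kcal/mol. The count for this class covers 60 pairs built from 45 reactions: the median shift of a reaction energy is 17.7 kcal/mol in size, the median change of a difference 0.5 kcal/mol; eight in ten differences change by 1.3 kcal/mol or less; for the 39 pairs that can be ranked in electronic energy, the ranking in free energy is the same in 31, reversed in none and too close to call in 8; this pair was itself counted. If the pair is a new one of this class, no correction is applied: the difference in electronic energy is taken over in free energy, and eight times out of ten that misses by 1.3 kcal/mol or less; of the 39 ranked pairs the ranking survives in 31; for a single reaction energy the median shift is 17.7 kcal/mol, two times the difference's 0.5 kcal/mol or more; agreement between the two settings is counted; the accuracy of the harmonic treatment is a separate matter. This pair's own difference changes by 1.3 kcal/mol between the two settings, within the rule's 1.3 kcal/mol; the chloro member stays the lower member, in electronic energy and in free energy.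

How often such an estimate holds was counted on some computed cases of the class; for further cases it may hold less often.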